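Reading this as a synthetic chemist, I start with the groups on and beside the reacting atoms in the drawing: `CNC(=O)[C@H]1C[C@H:3]2[CH:8]=[C:4](C(=O)OC)[C@@H:6]1[O:2][C:1]2=O>>CNC(=O)[C@H]1C[CH:3]=[CH:8][C:4](C(=O)OC)=[CH:6]1.O=[C:1]=[O:2]`. As drawn, from left to right, this step is a retro-Diels-Alder loss of carbon dioxide from the bicyclic adduct of a 2-pyrone and an alkene.

On the left stands one molecule, a six-membered carbon ring spanned by a two-atom bridge, a carbonyl carbon joined to an oxygen. C1 is that carbonyl carbon, bonded to C3, and O2 is that oxygen, bonded to C6. C3 and C6 each carry one hydrogen. Beside C3 stand C8 and a ring methylene. C8 carries one hydrogen and a double bond to C4. C4 bears a methyl ester group and is bonded to C6. The other ring neighbour of C6 is a ring carbon with one hydrogen and a methyl amide group, and that carbon is bonded to the ring methylene.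

On the right stand two molecules: carbon dioxide, `O=[C:1]=[O:2]`, holding C1 and O2, and a cyclohexadiene, `CNC(=O)[C@@H]1[CH:6]=[C:4](C(=O)OC)[CH:8]=[CH:3]C1`. Two bonds break, C3-C1 and C6-O2. No atom takes on a new bonding partner. C3-C8 rises to a double bond. C4-C6 rises to a double bond. C8-C4 drops to a single bond. O2-C1 rises to a double bond, which gives C1 its second double bond to oxygen. The drawing marks three stereocentres on the left, at C3, at C6 and at the amide-bearing carbon, and one on the right, at that same amide-bearing carbon.

Both levels are run on one set of geometries, from B3LYP-D3(BJ)/def2-SVP; by reaction energy is meant the difference between the separate, relaxed molecules of the two sides; all energies are electronic energies in the gas phase. For this step the calculation gives a reaction energy of -1.1 kcal/mol at B3LYP-D3(BJ)/def2-SVP and of -0.6 kcal/mol at ωB97M-V/def2-TZVP: a shift of +0.5 kcal/mol. Over 384 counted steps of this class, the same change of level shifts the reaction energy by +1.5 kcal/mol in the median, by +0.7 kcal/mol to +2.7 kcal/mol in eight of ten; this step, one of those counted, lies under that span. On a further step of the class, the class's rule gives that step's reaction energy at ωB97M-V/def2-TZVP as the one at B3LYP-D3(BJ)/def2-SVP plus 1.5 kcal/mol; 1.2 kcal/mol is the margin, as far as that span reaches from the median; what the margin covers is the shift's spread among the counted steps, not the error of either level. Worked on this step, -1.1 kcal/mol plus 1.5 kcal/mol makes 0.4 kcal/mol; the value computed at ωB97M-V/def2-TZVP is -0.6 kcal/mol; the two values lie 1.0 kcal/mol apart, inside the margin; since the margin is the span's longer side, a step beyond the end nearer the median can still lie inside it.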